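Start with what is drawn. The reaction of the cyano member is `N#CC1(C#N)CC(=[S:1])C1.Clc1ccc([C:6](=[O:10])[O:9][OH:8])cc1>>N#CC1(C#N)CC(=[S:1]=[O:8])C1.Clc1ccc([C:6]([OH:10])=[O:9])cc1`. The sulfur S1 sits on a carbon of a four-membered ring, and the outer peroxide oxygen O8 of the peracid carries H8. S1-O8 forms, H8-O10 forms, O8-H8 breaks and O8-O9 breaks. The bromo member starts from `[S:1]=[C:5]1CC(Br)(Br)C1` and meets the same peracid. The one change is the pair of groups on the ring carbon across from the carbon that bears S1: two cyano groups in one member, two bromines in the other. That pair sits on no atom that gains or loses a bond, and on no atom next to one; it stands further off, with the ring between it and the sulfur.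

The forecaster reasoned that the barrier depends mainly on how much electron density the sulfur can offer. It thought that groups pulling density out of the ring should make the sulfur a poorer nucleophile. Two cyano groups were expected to pull harder than two bromines, and bromine might give a little density back. The forecaster expected distance to weaken the effect. The forecaster concluded that the bromo member would have the lower barrier, and it guessed a figure for the gap.

Here the level is ωB97M-V/def2-TZVP//B3LYP-D3(BJ)/def2-SVP in the gas phase, energies are told in electronic energy and a barrier is measured from the separated molecules, save where something else is named. The blind forecast that the bromo member would have the lower barrier holds: the barrier in electronic energy above the separated molecules at ωB97M-V/def2-TZVP//B3LYP-D3(BJ)/def2-SVP in the gas phase for the bromo member, 17.1 kcal/mol, is lower than that for the cyano member, 18.6 kcal/mol. On the size of the gap, the blind forecast of 1.5 kcal/mol for the gap by which the bromo member would lie below the other, both barriers taken in electronic energy above the separated molecules at ωB97M-V/def2-TZVP//B3LYP-D3(BJ)/def2-SVP in the gas phase, came out exactly right, which counts as a hit. In the calculation, the barrier in electronic energy above the separated molecules at ωB97M-V/def2-TZVP//B3LYP-D3(BJ)/def2-SVP in the gas phase of the cyano member lies 1.5 kcal/mol above that of the bromo member.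

Now to the two transition states, where the bond orders are of Wiberg's kind, in the IAO basis, at B3LYP-D3(BJ)/def2-SVP. The transition state is early in both members. The two members are about the same in the S1-O8 distance, the H8-O10 distance, the O8-H8 distance, the O8-O9 distance and the mean share of their change in bond order that the four forming and breaking bonds have made, all at the transition state.

The bond on the sulfur is the one a chemist asks about next. S1-O8 is further along than H8-O10 at the transition state of the bromo member, and at the transition state of the bromo member, O8-H8 is less advanced than S1-O8. S1-O8 is further along than O8-H8 at the transition state of the cyano member.

Then comes the peroxide bond O8-O9. O8-O9 is further along than H8-O10 at the transition state of the bromo member, and at the transition state of the bromo member, O8-O9 is further along than O8-H8. At the transition state of the cyano member, H8-O10 is less advanced than O8-O9, and O8-O9 is further along than O8-H8 at the transition state of the cyano member.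

The hydrogen H8 moves from O8 to O10 in the same step. H8-O10 at the transition state of the bromo member, 1.65 Å, is longer than O8-H8, 1.01 Å, and O8-H8 at the transition state of the cyano member, 1.01 Å, is shorter than H8-O10, 1.64 Å.

How evenly do the four bonds change in each member? The synchronicity at the transition state of the cyano member, 0.65, is larger than that at the transition state of the bromo member, 0.58.

At the end of the step, the bromo member comes to a reaction energy for the bromo member of -46.8 kcal/mol in electronic energy between the separate, relaxed molecules of the two sides at ωB97M-V/def2-TZVP//B3LYP-D3(BJ)/def2-SVP in the gas phase. The cyano member comes to a reaction energy for the cyano member of -45.8 kcal/mol in electronic energy between the separate, relaxed molecules of the two sides at ωB97M-V/def2-TZVP//B3LYP-D3(BJ)/def2-SVP in the gas phase.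

Finally, the barrier in electronic energy above the separated molecules at B3LYP-D3(BJ)/def2-SVP in the gas phase for the bromo member, 6.8 kcal/mol, and that for the cyano member, 7.1 kcal/mol, are about the same.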